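A thiazole ring and an isoxazole ring flank the amide of `c1ccc(-c2nc(-c3ccccc3)[c:6]([NH:1][C:5](c3ccn[o:4]3)=[O:2])s2)cc1`, case A. The thiazole joins N1 through C6, a ring carbon lying between the ring sulfur and a carbon that carries a phenyl group, while the isoxazole joins the carbonyl carbon C5 through the ring carbon bonded to O4. A methylphenyl ring and a ketone flank the amide of `Cc1cccc[c:12]1[NH:10][C:9]([C:7](c1c[nH]c2ccccc12)=[O:13])=[O:11]`, case B. That ring joins N10 through C12, with the methyl group on the neighbouring ring carbon, while the amide carbon C9 is bonded to C7, the ketone carbon, which bears O13 and leads on to an indole.

The step, each time, is a turn around the carbon-nitrogen bond of an N-aryl amide. The two axes share their make-up: each runs from a carbonyl carbon to a nitrogen that holds a hydrogen and an aromatic ring. Geometries and energies are those of OrbMol v2, which is a neural network potential. The neighbours differ, though: C5 holds an aromatic ring with O4 beside the point of attachment, C9 holds a ketone with O13, and the ring on nitrogen has a sulfur neighbour at C6 and a methyl-bearing neighbour at C12.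

Take case A first. C6 and H1 of case A trade places: C6 is on the side of O2 in the form it leaves, H1 in the form it reaches. At the saddle point C5-N1 of case A comes to 1.44 Å; it is 1.36 Å in the form it leaves and 1.37 Å in the form it reaches. The distance H1···O4 of case A reads 3.4 Å in the transition structure, against 2.3 Å in the form it leaves and 3.9 Å in the form it reaches.

Now case B. In the form it leaves C12 of case B stands on the side of O11, and in the form it reaches H10 does. C9-N10 of case B is 1.35 Å in the form it leaves, 1.43 Å at the transition state and 1.36 Å in the form it reaches. H10···O13 of case B moves from 2.1 Å through 3.5 Å in the transition state to 3.8 Å. The potential imitates ωB97M-V/def2-TZVPD. A turn about C12-N10 of case B comes with the motion, and C9-C7 of case B turns as well on the way.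

The measure is gas-phase electronic energy, from the starting minimum. The calculation returns a barrier of 17.4 kcal/mol for case A and a 22.9 kcal/mol barrier for case B. A single starting conformer stands behind each barrier. The end of case A lies 3.5 kcal/mol above the start, and the second minimum of case B sits 5.6 kcal/mol above the first. From case A to case B the barrier goes up by 5.5 kcal/mol. The phenyl rings on the thiazole sit several bonds out from C5-N1, and the indole sits beyond C7 in case B. These molecules differ in more than the groups beside the axis. Keep the drawings beside these figures when you sketch the next analogue. Each molecule has one located transition state here, and more may exist.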